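`C/[CH:3]=[CH:1]/[CH:7]=[CH2:4].O=C1C=C(Br)C(=O)[CH:2]=[CH:5]1`

Six reacting atoms form the ring at the saddle point: C3, C1, C7, C4, C5 and C2. I write the step out as drawn: `C/[CH:3]=[CH:1]/[CH:7]=[CH2:4].O=C1C=C(Br)C(=O)[CH:2]=[CH:5]1>>C[C@@H:3]1[CH:1]=[CH:7][CH2:4][C@@H:5]2C(=O)C=C(Br)C(=O)[C@H:2]12`. As drawn, from left to right, this step is a Diels-Alder reaction.

I read the left side. The diene runs C3, C1, C7, C4. C3 carries a methyl group, and C4 is a methylene end. The other molecule is a ring of six carbons with two carbonyl groups. C2 and C5 are joined by a double bond, and the bromine stands on the other carbon-carbon double bond of that ring. I read the right side. Two bonds form: C4-C5 and C3-C2. C7-C1 rises to a double bond. C4-C7 drops to a single bond. C1-C3 drops to a single bond, and so does C5-C2. The saddle point is endo.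

Now the geometry. The saddle point and the minima on both sides were optimised at B3LYP-D3(BJ)/def2-SVP. Every other level is a single point on those geometries. How high is the barrier? How far does it differ from level to level? The level here is B3LYP-D3(BJ)/def2-SVP in the gas phase and the kind of energy electronic energy, save where another is named; a barrier is measured from the separated molecules.

I take the shifts one at a time, and I begin with the first single point. From B3LYP-D3(BJ)/def2-SVP to B3LYP/6-31G(d)//B3LYP-D3(BJ)/def2-SVP the barrier, counted from the separated molecules, rises by 13.3 kcal/mol; both barriers are in electronic energy in the gas phase. I note that and take the next one. From B3LYP-D3(BJ)/def2-SVP to B3LYP/def2-SVP//B3LYP-D3(BJ)/def2-SVP the barrier, counted from the separated molecules, rises by 13.7 kcal/mol; both barriers are in electronic energy in the gas phase. On to the third single point. From B3LYP-D3(BJ)/def2-SVP to B3LYP-D3(BJ)/def2-TZVP//B3LYP-D3(BJ)/def2-SVP the barrier, counted from the separated molecules, rises by 4.4 kcal/mol; both barriers are in electronic energy in the gas phase. Then the fourth. From B3LYP-D3(BJ)/def2-SVP to M06-2X/6-31G(d)//B3LYP-D3(BJ)/def2-SVP the barrier, counted from the separated molecules, rises by 3.5 kcal/mol; both barriers are in electronic energy in the gas phase. One remains. From B3LYP-D3(BJ)/def2-SVP to M06-2X/def2-TZVP//B3LYP-D3(BJ)/def2-SVP the barrier, counted from the separated molecules, rises by 7.1 kcal/mol; both barriers are in electronic energy in the gas phase.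

Now the barriers themselves, in the same sequence of levels. What does the calculation find at each? The barrier in electronic energy above the separated molecules in the gas phase, always with the saddle point and the minima on both sides as optimised at B3LYP-D3(BJ)/def2-SVP, comes to 2.9 kcal/mol at B3LYP-D3(BJ)/def2-SVP, 16.2 kcal/mol at B3LYP/6-31G(d), 16.6 kcal/mol at B3LYP/def2-SVP, 7.3 kcal/mol at B3LYP-D3(BJ)/def2-TZVP, 6.4 kcal/mol at M06-2X/6-31G(d) and 10.0 kcal/mol at M06-2X/def2-TZVP.

What about the two ends of the step? I go through the reaction energies level by level. I start from the geometry's own level, with a reaction energy in electronic energy between the separate, relaxed molecules of the two sides at B3LYP-D3(BJ)/def2-SVP in the gas phase that comes to -40.4 kcal/mol. Next I write down a reaction energy in electronic energy between the separate, relaxed molecules of the two sides at B3LYP/6-31G(d)//B3LYP-D3(BJ)/def2-SVP in the gas phase that comes to -27.4 kcal/mol. Then comes a reaction energy in electronic energy between the separate, relaxed molecules of the two sides at B3LYP/def2-SVP//B3LYP-D3(BJ)/def2-SVP in the gas phase that comes to -28.4 kcal/mol. After that I have a reaction energy in electronic energy between the separate, relaxed molecules of the two sides at B3LYP-D3(BJ)/def2-TZVP//B3LYP-D3(BJ)/def2-SVP in the gas phase that comes to -32.1 kcal/mol. The next entry is a reaction energy in electronic energy between the separate, relaxed molecules of the two sides at M06-2X/6-31G(d)//B3LYP-D3(BJ)/def2-SVP in the gas phase that comes to -46.1 kcal/mol. I close the list with a reaction energy in electronic energy between the separate, relaxed molecules of the two sides at M06-2X/def2-TZVP//B3LYP-D3(BJ)/def2-SVP in the gas phase that comes to -39.8 kcal/mol.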